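What barrier, and what lengths of the two changing bonds at the transition state, belong to the step `c1cc(-c2c(c(on2)[C:8]([O-:4])=O)-c2cccc(OC)c2)ccc1OC.C[CH2:5][Br:2]>>c1([C:8](=O)[O:4][CH2:5]C)onc(c1-c1cccc(c1)OC)-c1ccc(OC)cc1.[Br-:2]`?

The forecaster pictured a single backside displacement, with O4 attacking C5 and bromide leaving on the opposite side. The forecaster reasoned that the anion and the bromoethane would first cling together through contacts between the carboxylate and the hydrogens on C5. That stabilised arrangement should add to the barrier. The forecaster judged the carboxylate a modest nucleophile because its charge would be shared over two oxygens. The forecaster expected the isoxazole ring to pull density from C8 and the oxygens, weakening the nucleophile further. The large aryl framework should help to spread the charge. The forecaster thought the methyl group on C5 would raise the barrier compared with a methyl halide. The partners should have to give up their favourable contacts, and charge would have to move onto the departing bromide. The tighter geometry should cost a small penalty in free energy. For the lengths, the forecaster reasoned that the step should release energy because bromide would leave as a stable anion and a strong ester bond would form. The forecaster concluded that C5-Br2 should be stretched beyond its normal length in the transition state. The forecaster expected O4-C5 to remain long there.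

The drawing shows a displacement of halide from an alkyl halide by a carboxylate.

On the drawn reactant side, O4 is the negatively charged oxygen of the carboxylate on C8, and C5 is the methylene carbon bonded to Br2. On the drawn product side, O4 and C5 are bonded in the ethyl ester, and Br2 is bromide.

The neural network potential OrbMol v2 produced both geometries and energies. Counting starts at the complex of the two partners, with gas-phase free energy (298 K, 1 atm, Grimme's treatment of low modes), if nothing else is said.

The calculation finds for this step a barrier that comes to 20.5 kcal/mol; the blind guess of 22.0 kcal/mol for the barrier ended up 1.5 kcal/mol too high. A single initial conformer stands behind the barrier.

For the bond that forms, the computed geometry has O4-C5 measuring 2.01 Å in the transition state; the guess of 2.03 Å for O4-C5 proved 0.02 Å too long. The reference for that bond is O4-C5 at 1.46 Å at the path's end.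

Charges and Wiberg bond orders were taken from GFN2-xTB. The same geometry carries a bond order of 0.33 for O4-C5 at the transition state, a bond order of 0.51 for C5-Br2 and a bond order of 1.40 for C8-O4.

The bond that breaks comes last. The bromoethane has a C5-Br2 length of 1.98 Å at the start of the path. The calculation then has C5-Br2 at 2.50 Å at the saddle. The forecast of 2.37 Å for C5-Br2 came out 0.13 Å too short. The potential approximates ωB97M-V/def2-TZVPD.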